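`CC[C-:6]([N+:9](C)=[CH2:1])/[CH:4]=[C:5](/C)[CH3:10]`

Which number is the barrier of this step, when one saddle point can be quoted as several?

Begin with the structures. C1 is the methylene carbon on the positively charged N9, which also carries a methyl group. N9 is bonded to C6, the carbon with the formal negative charge, and C6 bears an ethyl group and C4. C4 is double-bonded to C5, which carries two methyl groups. One of these is C10, with H10 among its hydrogens.

Drawn with its labels, the step is `CC[C-:6]([N+:9](C)=[CH2:1])/[CH:4]=[C:5](/C)[CH3:10]>>CC/[C:6]([N:9](C)[CH3:1])=[CH:4]/[C:5](C)=[CH2:10]`.

As drawn, from left to right, this step is a [1,6] shift of hydrogen from a methyl group, cis to the dipole on the far carbon of the vinyl group, to the methylene end of a vinyl azomethine ylide, giving an N-methyl-1-aminodiene.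

H10-C1 forms and H10-C10 breaks. As drawn, C10-C5 rises to a double bond, C4-C6 rises to a double bond, C5-C4 drops to a single bond and N9-C1 drops to a single bond.

How high does the saddle point stand? How far does that number move from one kind of energy to the next? And from which point is it counted?

What follows is electronic energy at ωB97M-V/def2-TZVP on geometries from B3LYP-D3(BJ)/def2-SVP in the gas phase, with each barrier counted from the reactant at its lowest located minimum, wherever nothing else is named.

Start with the bare electronic energy: the calculation finds a barrier of 8.2 kcal/mol in electronic energy above the reactant at its lowest located minimum at ωB97M-V/def2-TZVP//B3LYP-D3(BJ)/def2-SVP in the gas phase. Zero-point energy comes next, and with it this step shows a barrier of 6.0 kcal/mol in electronic energy with zero-point energy above the reactant at its lowest located minimum at ωB97M-V/def2-TZVP//B3LYP-D3(BJ)/def2-SVP in the gas phase. On the geometry method alone the picture is this shift: at B3LYP-D3(BJ)/def2-SVP in the gas phase, electronic energy with zero-point energy in place of electronic energy lowers the barrier, counted from the reactant at its lowest located minimum, by 2.2 kcal/mol.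

Enthalpy is the following kind of energy. The enthalpy of activation is the difference in enthalpy between the saddle point and the starting minimum. For this step it appears as a barrier of 5.5 kcal/mol in enthalpy above the reactant at its lowest located minimum at ωB97M-V/def2-TZVP//B3LYP-D3(BJ)/def2-SVP in the gas phase. At B3LYP-D3(BJ)/def2-SVP in the gas phase, enthalpy in place of electronic energy lowers the barrier, counted from the reactant at its lowest located minimum, by 2.7 kcal/mol.

Free energy follows, and here the step carries a barrier of 6.4 kcal/mol in free energy (harmonic, 1 atm) above the reactant at its lowest located minimum at ωB97M-V/def2-TZVP//B3LYP-D3(BJ)/def2-SVP in the gas phase. Treating the low modes after Grimme yields a barrier of 6.3 kcal/mol in free energy (low modes after Grimme, 1 atm) above the reactant at its lowest located minimum at ωB97M-V/def2-TZVP//B3LYP-D3(BJ)/def2-SVP in the gas phase. For the other standard state, the step shows a barrier of 6.4 kcal/mol in free energy (harmonic, 1 M) above the reactant at its lowest located minimum at ωB97M-V/def2-TZVP//B3LYP-D3(BJ)/def2-SVP in the gas phase and a barrier of 6.3 kcal/mol in free energy (low modes after Grimme, 1 M) above the reactant at its lowest located minimum at ωB97M-V/def2-TZVP//B3LYP-D3(BJ)/def2-SVP in the gas phase.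

Now the starting point. Is there a second place to begin the count? The path has a reactant end of its own, and from the minimum there the computed value is a barrier of 5.8 kcal/mol in electronic energy above the minimum at the reactant end of the path at ωB97M-V/def2-TZVP//B3LYP-D3(BJ)/def2-SVP in the gas phase.

Where does the step lead? The path ends at `C=C(C)/C=C(/CC)N(C)C`. This step has a -27.2 kcal/mol reaction energy in electronic energy between the minima at the two ends of the path at ωB97M-V/def2-TZVP//B3LYP-D3(BJ)/def2-SVP in the gas phase. The same path shows a -22.7 kcal/mol reaction energy in electronic energy between the minima at the two ends of the path at B3LYP-D3(BJ)/def2-SVP in the gas phase.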